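`C[B:1](C)[CH2:9]/[CH:4]=[CH:6]\c1cccc(Cl)c1`

A: Start with what the drawing gives. Boron B1 carries two methyl groups and sits on the methylene carbon C9. C9 is joined to C4, and C4 is double-bonded to C6, which bears the chloroaryl ring. The reaction as drawn is `C[B:1](C)[CH2:9]/[CH:4]=[CH:6]\c1cccc(Cl)c1>>C[B:1](C)[C@H:6](c1cccc(Cl)c1)[CH:4]=[CH2:9]`.

As drawn, from left to right, this step is a 1,3-borotropic shift of an allylboron compound.

B: Name the bonds that change.

A: B1-C6 forms and B1-C9 breaks. C4-C6 drops to a single bond, and C9-C4 rises to a double bond. In the drawn product, boron stands on C6 beside the aryl ring, and C9 is a methylene end.

B: From the structures one would expect the empty orbital on boron to engage the allyl pi system in a small cyclic array. The forecaster judged the aryl ring too weakly donating to hold a discrete benzylic cation. It reasoned that boron with two methyl groups would be too weak an acid to give a zwitterion. The forecaster concluded that the path should run in one stage through a single transition state.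

A: The forward direction should give up the conjugation between the alkene and the aryl ring. The forecaster reasoned that the transition state would therefore lie late. The forecaster expected the two boron-carbon bonds to stay coupled through the same cyclic geometry, so neither should run ahead of the other.

B: The forecaster expected the empty orbital to make the shift easy, and it reasoned that the uphill direction would raise the barrier somewhat.

A: Now the path. Barriers are counted from the minimum at the reactant end of the path; unless something else is named they are given in electronic energy, in the gas phase, at B3LYP-D3(BJ)/def2-SVP. Bond orders are Wiberg bond orders in the IAO basis.

B: Where does the transition state lie?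

A: The transition state comes at 56% of the stretch of the path in which the bonds change. The blind forecast that the transition state would be late does not hold: the two forming and breaking bonds have made 53% of their change in bond order at the transition state, on average: by that measure (under 40% early, over 60% late) it is central; where it lies on the way, in per cent of the stretch, is another measure.

B: What do B1-C6 and B1-C9 look like at that point?

A: 56% into the stretch of the path in which the bonds change, the electronic energy at B3LYP-D3(BJ)/def2-SVP in the gas phase stands at 16.0 kcal/mol above the minimum at the reactant end of the path; B1-C6 is 1.84 Å long (bond order 0.57), B1-C9 is 1.87 Å long (0.54).

B: How high is that saddle point?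

A: The calculation gives a barrier of 13.0 kcal/mol in electronic energy above the minimum at the reactant end of the path at ωB97M-V/def2-TZVP//B3LYP-D3(BJ)/def2-SVP in the gas phase. Beside it stands a barrier of 16.0 kcal/mol in electronic energy above the minimum at the reactant end of the path at B3LYP-D3(BJ)/def2-SVP in the gas phase. The blind forecast of 15.0 kcal/mol for the barrier in electronic energy above the minimum at the reactant end of the path at B3LYP-D3(BJ)/def2-SVP in the gas phase was 1.0 kcal/mol too low, which counts as a hit.

B: Do B1-C6 and B1-C9 change together or one after the other?

A: B1-C6 reaches half of its change at 50% of the stretch of the path in which the bonds change; B1-C9 reaches half of its change at 58% of that stretch. The blind forecast that the two bonds would change together along the path has the numbers leaning against it: they put B1-C6 ahead, though not by enough on every measure for a firm call.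

B: How many stages does the path run in?

A: The forecast that the path would run in one stage holds: the path runs in one stage.

B: What stands at B1-C6 and B1-C9 toward the close of the stretch?

A: 98% into the stretch of the path in which the bonds change, the electronic energy at B3LYP-D3(BJ)/def2-SVP in the gas phase stands at 7.8 kcal/mol above the minimum at the reactant end of the path; B1-C6 is 1.61 Å long (bond order 0.89), B1-C9 is 2.57 Å long (0.14). The point at 98% of that stretch is not the path's end: its energy stands 3.2 kcal/mol above the minimum at the product end of the path. The step has a 4.6 kcal/mol reaction energy in electronic energy between the minima at the two ends of the path at B3LYP-D3(BJ)/def2-SVP in the gas phase.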